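In `C=C[C:1]#[N+:7][O-:2].FC(F)(F)Oc1ccc([C:5]#[N:4])cc1>>C=C[c:1]1[n:7][o:2][c:5](-c2ccc(OC(F)(F)F)cc2)[n:4]1`, C1-N4 and O2-C5 are the two bonds to be made, and C1-N7 and N4-C5 are the two triple bonds that are given up. As drawn, from left to right, this step is a 1,3-dipolar cycloaddition of a nitrile oxide to a nitrile. The nitrile oxide `C=C[C:1]#[N+:7][O-:2]` presents a chain of three atoms, C1, N7 and O2: C1 is joined to N7 by a triple bond, N7 carries the formal positive charge, and O2, joined to N7 by a single bond, carries the formal negative charge. C1 also bears a vinyl group, whose carbon-carbon double bond stands unchanged in the product as drawn. The nitrile `[N:4]#[C:5]c1ccc(OC(F)(F)F)cc1` offers the triple bond between C5 and N4. C5 is attached to a benzene ring, which carries the trifluoromethoxy group para to C5, and N4 is a terminal atom with no substituent. The two molecules join at both ends of the chain. C1-N4 forms between the carbon end of the nitrile oxide and the nitrogen of the nitrile, and O2-C5 forms between the oxygen end and the nitrile carbon. In a Kekulé drawing of the product, C1-N7 drops to a double bond and N4-C5 drops to a double bond. At the saddle point the reacting atoms form a ring of five atoms. New in the product `C=C[c:1]1[n:7][o:2][c:5](-c2ccc(OC(F)(F)F)cc2)[n:4]1` is an oxadiazole ring of five atoms, in which O2 is bonded to N7 and C5 and N4 is bonded to C1 and C5; C1 bears the vinyl group, C5 bears the aryl ring, and the formal charges on N7 and O2 are gone. On geometries from B3LYP-D3(BJ)/def2-SVP throughout: electronic energies in the gas phase, with barriers from the separated molecules. At B3LYP/def2-SVP this step's barrier is 13.5 kcal/mol, at B3LYP-D3(BJ)/def2-SVP 8.3 kcal/mol: a move by -5.2 kcal/mol. The 32 steps of its class computed alike show -5.1 kcal/mol in the median for that change, eight of ten between -5.7 kcal/mol and -4.3 kcal/mol: this step lies inside that span. For a next step of this class computed alike: add the class's median to the barrier at B3LYP/def2-SVP and allow for 0.8 kcal/mol: in eight of ten or more of these steps the sum lay that near the barrier at B3LYP-D3(BJ)/def2-SVP. This step's own sum, 8.4 kcal/mol, misses its barrier at B3LYP-D3(BJ)/def2-SVP by 0.1 kcal/mol: within the allowance; without the median added the miss is 5.2 kcal/mol; this step is one of the 32 steps counted.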